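`Clc1ccc([CH2:8][C:1]Cl)cc1`

Let us begin with what stands on the board. C1 carries a chlorine atom, is bonded to C8, and has no hydrogen of its own. Next to it, C8 carries two hydrogens, one of them named H8, and a benzene ring with a second chlorine atom at the position opposite the point of attachment. Here is the step as drawn: `Clc1ccc([CH2:8][C:1]Cl)cc1>>Clc1ccc(/[CH:8]=[CH:1]/Cl)cc1`. As drawn, from left to right, this step is a 1,2-shift of hydrogen in a singlet carbene. Laying the two sides against each other, we read off that H8-C1 forms and H8-C8 breaks. C8-C1 rises to a double bond. The chlorine stays on C1, and the ring stays on C8.

Two things are open. How high is the saddle point that H8 has to pass on its way from C8 to C1? And how much energy lies between the two ends of the step? Once we have those numbers, we can ask how far they differ from level to level.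

The saddle point and the minima on both sides are optimised at B3LYP-D3(BJ)/def2-SVP, and each further level we take up is a single point on those structures. The level is B3LYP-D3(BJ)/def2-SVP in the gas phase, the energies are given in electronic energy and a barrier is counted from the reactant at its lowest located minimum, unless something else is named. On this footing, H8 passes from C8 to C1 over an 8.4 kcal/mol barrier above the reactant at its lowest located minimum, in electronic energy at B3LYP-D3(BJ)/def2-SVP in the gas phase. For the two ends of the step, the calculation has a reaction energy that comes to -64.2 kcal/mol between the reactant and the product, each at its lowest located minimum, in electronic energy at B3LYP-D3(BJ)/def2-SVP in the gas phase.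

Now we change the basis set alone. What does the saddle point come to then? H8 now passes over a 9.2 kcal/mol barrier above the reactant at its lowest located minimum, in electronic energy at B3LYP-D3(BJ)/6-31G(d)//B3LYP-D3(BJ)/def2-SVP in the gas phase. Between the two ends we write down a reaction energy that comes to -64.3 kcal/mol between the reactant and the product, each at its lowest located minimum, in electronic energy at B3LYP-D3(BJ)/6-31G(d)//B3LYP-D3(BJ)/def2-SVP in the gas phase. Set against B3LYP-D3(BJ)/def2-SVP, B3LYP-D3(BJ)/6-31G(d)//B3LYP-D3(BJ)/def2-SVP moves the barrier, counted from the reactant at its lowest located minimum, by 0.8 kcal/mol: the two values count as about the same; both barriers are in electronic energy in the gas phase.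

Let us turn to another functional, taking its two basis sets in turn. With the first of them, the saddle point stands at a 6.7 kcal/mol barrier above the reactant at its lowest located minimum, in electronic energy at M06-2X/6-311+G(d,p)//B3LYP-D3(BJ)/def2-SVP in the gas phase. The two ends come with a reaction energy that comes to -62.8 kcal/mol between the reactant and the product, each at its lowest located minimum, in electronic energy at M06-2X/6-311+G(d,p)//B3LYP-D3(BJ)/def2-SVP in the gas phase. Set against B3LYP-D3(BJ)/def2-SVP, M06-2X/6-311+G(d,p)//B3LYP-D3(BJ)/def2-SVP lowers the barrier, counted from the reactant at its lowest located minimum, by 1.7 kcal/mol; both barriers are in electronic energy in the gas phase.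

And with the second basis set? The step now has a 6.8 kcal/mol barrier above the reactant at its lowest located minimum, in electronic energy at M06-2X/def2-TZVP//B3LYP-D3(BJ)/def2-SVP in the gas phase. Its two ends come with a reaction energy that comes to -63.2 kcal/mol between the reactant and the product, each at its lowest located minimum, in electronic energy at M06-2X/def2-TZVP//B3LYP-D3(BJ)/def2-SVP in the gas phase. Set against B3LYP-D3(BJ)/def2-SVP, M06-2X/def2-TZVP//B3LYP-D3(BJ)/def2-SVP lowers the barrier, counted from the reactant at its lowest located minimum, by 1.6 kcal/mol; both barriers are in electronic energy in the gas phase.

Two range-separated levels remain on our list, and both use the same basis set. What do they give for this hydrogen shift? The first one we take gives an 8.1 kcal/mol barrier above the reactant at its lowest located minimum, in electronic energy at ωB97X-D/def2-TZVP//B3LYP-D3(BJ)/def2-SVP in the gas phase. Its value for the two ends is a reaction energy that comes to -61.8 kcal/mol between the reactant and the product, each at its lowest located minimum, in electronic energy at ωB97X-D/def2-TZVP//B3LYP-D3(BJ)/def2-SVP in the gas phase. Set against B3LYP-D3(BJ)/def2-SVP, ωB97X-D/def2-TZVP//B3LYP-D3(BJ)/def2-SVP moves the barrier, counted from the reactant at its lowest located minimum, by 0.3 kcal/mol: the two values count as about the same; both barriers are in electronic energy in the gas phase.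

The last level on the board gives an 8.0 kcal/mol barrier above the reactant at its lowest located minimum, in electronic energy at ωB97M-V/def2-TZVP//B3LYP-D3(BJ)/def2-SVP in the gas phase. For the two ends, we note a reaction energy that comes to -60.0 kcal/mol between the reactant and the product, each at its lowest located minimum, in electronic energy at ωB97M-V/def2-TZVP//B3LYP-D3(BJ)/def2-SVP in the gas phase. Set against B3LYP-D3(BJ)/def2-SVP, ωB97M-V/def2-TZVP//B3LYP-D3(BJ)/def2-SVP moves the barrier, counted from the reactant at its lowest located minimum, by 0.4 kcal/mol: the two values count as about the same; both barriers are in electronic energy in the gas phase.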